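The bonds to be made in `Clc1ccccc1-[c:9]1nc[cH:7][n:3][n:8]1.CS[C:6]#[CH:4]>>CS[c:6]1[cH:7]cn[c:9](-c2ccccc2Cl)[cH:4]1.[N:3]#[N:8]` are C9-C4 and C7-C6, and the bonds to be broken are C9-N8 and N3-C7. The six-membered ring of the left-hand molecule holds C9, N8, N3 and C7, with N8 and N3 bonded to each other between C9 and C7. C9 carries the chlorophenyl group. In the alkyne, C6 carries the methylthio group and C4 carries the hydrogen. The new six-membered ring on the right therefore has C4 between C9 and C6, and N3 and N8 leave as dinitrogen. The saddle point and the minima on both sides were optimised at B3LYP-D3(BJ)/def2-SVP in the gas phase, and every other level named below is a single point on those structures. As drawn, from left to right, this step is a Diels-Alder reaction of a triazine or pyridazine with an alkyne in which dinitrogen leaves in the same kinetic step. From the saddle point the path followed at this level leads down to the aromatic ring and dinitrogen; at the bicyclic adduct's geometry, far below the saddle point, it crosses a nearly flat shelf, falling only a little, without stopping at a minimum: on this path cycloaddition and loss of dinitrogen are one step.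

How high does the saddle point lie, and how far does that figure differ from level to level? Unless something else is named, barriers are counted from the separated molecules and given in electronic energy, in the gas phase, at B3LYP-D3(BJ)/def2-SVP. The starting figure for the climb is a barrier of 16.6 kcal/mol above the separated molecules, in electronic energy at B3LYP-D3(BJ)/def2-SVP in the gas phase. The first single point gives a barrier of 20.2 kcal/mol above the separated molecules, in electronic energy at B3LYP-D3(BJ)/def2-TZVP//B3LYP-D3(BJ)/def2-SVP in the gas phase. Another yields a barrier of 18.0 kcal/mol above the separated molecules, in electronic energy at M06-2X/6-31G(d)//B3LYP-D3(BJ)/def2-SVP in the gas phase. Its companion with the other basis set gives a barrier of 18.9 kcal/mol above the separated molecules, in electronic energy at M06-2X/6-311+G(d,p)//B3LYP-D3(BJ)/def2-SVP in the gas phase. A further single point yields a barrier of 13.4 kcal/mol above the separated molecules, in electronic energy at PBE0-D3(BJ)/def2-SVP//B3LYP-D3(BJ)/def2-SVP in the gas phase. The series closes with a barrier of 22.5 kcal/mol above the separated molecules, in electronic energy at ωB97X-D/6-311+G(d,p)//B3LYP-D3(BJ)/def2-SVP in the gas phase.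

What of the whole change from the two reactants to the pyridine ring and dinitrogen? The same two levels open the series, with a -102.9 kcal/mol reaction energy between the separate, relaxed molecules of the two sides, in electronic energy at B3LYP-D3(BJ)/def2-SVP in the gas phase and a -101.7 kcal/mol reaction energy between the separate, relaxed molecules of the two sides, in electronic energy at B3LYP-D3(BJ)/def2-TZVP//B3LYP-D3(BJ)/def2-SVP in the gas phase. The next pair of single points gives a -104.4 kcal/mol reaction energy between the separate, relaxed molecules of the two sides, in electronic energy at M06-2X/6-31G(d)//B3LYP-D3(BJ)/def2-SVP in the gas phase and a -104.2 kcal/mol reaction energy between the separate, relaxed molecules of the two sides, in electronic energy at M06-2X/6-311+G(d,p)//B3LYP-D3(BJ)/def2-SVP in the gas phase. The last pair gives a -104.4 kcal/mol reaction energy between the separate, relaxed molecules of the two sides, in electronic energy at PBE0-D3(BJ)/def2-SVP//B3LYP-D3(BJ)/def2-SVP in the gas phase and a -104.0 kcal/mol reaction energy between the separate, relaxed molecules of the two sides, in electronic energy at ωB97X-D/6-311+G(d,p)//B3LYP-D3(BJ)/def2-SVP in the gas phase.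

How large is each shift of the barrier against the level of the optimisation? Going from B3LYP-D3(BJ)/def2-SVP to B3LYP-D3(BJ)/def2-TZVP//B3LYP-D3(BJ)/def2-SVP, in electronic energy in the gas phase, raises the barrier, counted from the separated molecules, by 3.6 kcal/mol. In the next case, going from B3LYP-D3(BJ)/def2-SVP to M06-2X/6-31G(d)//B3LYP-D3(BJ)/def2-SVP, in electronic energy in the gas phase, raises the barrier, counted from the separated molecules, by 1.4 kcal/mol. With the other basis set, going from B3LYP-D3(BJ)/def2-SVP to M06-2X/6-311+G(d,p)//B3LYP-D3(BJ)/def2-SVP, in electronic energy in the gas phase, raises the barrier, counted from the separated molecules, by 2.3 kcal/mol. Then, going from B3LYP-D3(BJ)/def2-SVP to PBE0-D3(BJ)/def2-SVP//B3LYP-D3(BJ)/def2-SVP, in electronic energy in the gas phase, lowers the barrier, counted from the separated molecules, by 3.2 kcal/mol. For the last single point, going from B3LYP-D3(BJ)/def2-SVP to ωB97X-D/6-311+G(d,p)//B3LYP-D3(BJ)/def2-SVP, in electronic energy in the gas phase, raises the barrier, counted from the separated molecules, by 5.9 kcal/mol.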